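In `[CH3:3][OH:9].C1CC[C:1](=[O:5])C1>>[CH2:3]=[O:9].C1CC[CH:1]([OH:5])C1` the bonds to be made are H3-C1 and H9-O5, and the bonds to be broken are H3-C3 and O9-H9. The step drawn here, read from left to right, is an uncatalysed transfer of two hydrogens from an alcohol to a carbonyl group.

Which molecule gives up which atoms? The alcohol is methanol, `[CH3:3][OH:9]`. Its carbon, C3, bears three hydrogens, one of them the named H3, and a single bond to O9. O9 bears H9 and is joined to C3. The two hydrogens that leave methanol sit on neighbouring atoms: H3 on the carbon and H9 on the oxygen.

What takes them up? The carbonyl partner is cyclopentanone, `[O:5]=[C:1]1CCCC1`, a ring of five carbons. C1 is the ring's carbonyl carbon: it is double-bonded to O5 and joined to two ring methylene groups. O5 bears no hydrogen. Of the five ring atoms, C1 alone takes part in the bond changes as drawn; the other four keep their bonds.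

Which hydrogen goes where? H3 passes from carbon to carbon, from C3 to C1. H9 passes from oxygen to oxygen, from O9 to O5.

What becomes of the two carbon-oxygen bonds? C3-O9 rises to a double bond. C1-O5 drops to a single bond. Neither of them breaks, and no carbon-carbon bond changes anywhere in the step.

What is new in the products? Methanol's carbon and oxygen leave as formaldehyde, `[CH2:3]=[O:9]`, with two hydrogens on C3 and none on O9. The ketone has become cyclopentanol, `[OH:5][CH:1]1CCCC1`: C1 now bears the former H3 and O5 now bears the former H9, a hydroxyl group on the intact five-membered ring.

Both barriers are electronic energies in the gas phase, counted from the separated molecules, on geometries from B3LYP-D3(BJ)/def2-SVP.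

Between B3LYP-D3(BJ)/def2-SVP and B3LYP-D3(BJ)/def2-TZVP this step's barrier moves by +5.0 kcal/mol: from 25.9 kcal/mol to 30.9 kcal/mol.

Of its class 51 steps are computed alike: for them that move has a median of +5.4 kcal/mol, and eight of ten lie between +4.7 kcal/mol and +6.1 kcal/mol: this step lies inside that span.

In eight of ten or more of these steps the class's median, added to the barrier at B3LYP-D3(BJ)/def2-SVP, gave the barrier at B3LYP-D3(BJ)/def2-TZVP to within 0.7 kcal/mol: on a next step of the class computed alike allow for that much.

For this step the sum is 31.3 kcal/mol and the barrier at B3LYP-D3(BJ)/def2-TZVP 30.9 kcal/mol: 0.4 kcal/mol apart, within the allowance; taken as it is, the barrier at B3LYP-D3(BJ)/def2-SVP misses that at B3LYP-D3(BJ)/def2-TZVP by 5.0 kcal/mol; this step is one of the 51 steps counted.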